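Put yourself where the forecaster stood. It could see the two structures, the bonds that change, the level, the medium and the question put to it. It could see nothing from the calculation: no energy, no length, no charge. What lay on the desk was this reaction: `c1coc(/[CH:7]=[CH:4]/[CH:3]=[CH2:6])c1.FC[CH:5]=[O:2]>>FC[C@H:5]1[CH2:6][CH:3]=[CH:4][C@H:7](c2ccco2)[O:2]1`.

As drawn, from left to right, this step is a hetero-Diels-Alder reaction of a diene with a heterodienophile. Partner A is `[CH2:6]=[CH:3]/[CH:4]=[CH:7]/c1ccco1`, which bears C3, C4, C6 and C7, and partner B is `[O:2]=[CH:5]CF`, which bears O2 and C5.

Read it the way you read any scheme. Partner A is a chain of four carbons, C6, C3, C4 and C7, with double bonds at C6-C3 and C4-C7. A furan ring hangs on C7, and C6 is a methylene end. Partner B is a small aldehyde: C5 carries the double bond to O2 and also bears a fluoromethyl group. Two bonds form, C6-C5 and C7-O2, and a ring of six atoms closes with O2 as its one oxygen. C3-C4 rises to a double bond. C6-C3, C4-C7 and C5-O2 each drop to a single bond. The drawing leaves open how high the climb is, how long the new bonds are at the top, and where along the path the top lies. Those are what a forecast would have to settle.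

The forecaster reasoned that the furan ring on C7 would push density toward C6, and it reasoned that C6 would be the nucleophilic end of the diene. The forecaster thought that the fluoromethyl group would make C5 the electrophilic end of the aldehyde. From this it concluded that C6-C5 should form ahead of C7-O2. The forecaster judged that oxygen would be the poorer partner at this stage, and it expected a C7-O2 distance noticeably longer than C6-C5 at the saddle point. On the climb, the forecaster argued that a strong carbon-oxygen pi bond would make this uncatalysed reaction hard going, and it reasoned that the furan ring and the fluoromethyl group would narrow the orbital gap and ease the barrier. The forecaster reasoned that one bond well along and the other hardly started would average out, and it concluded that the transition state should be central.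

Now the calculation. It locates a saddle point with a single imaginary frequency of 501i cm-1. Take the carbon-carbon contact first: the optimised structure has C6-C5 measuring 1.91 Å at the transition state. The forecast of 2.05 Å for C6-C5 came out 0.14 Å too long, which counts as a hit. The carbon-oxygen contact comes next, with C7-O2 measuring 2.25 Å. The forecast of 2.50 Å for C7-O2 came out 0.25 Å too long. For scale, the finished ring carries C6-C5 measuring 1.53 Å at the product end of the path and C7-O2 measuring 1.43 Å.

How far has each bond come? By bond order is meant the Wiberg bond order in the IAO basis, by charge the IAO charge, at B3LYP-D3(BJ)/def2-SVP. The bond order of C6-C5 at the transition state, 0.53, is larger than that of C7-O2, 0.23. Along the chain, the saddle point shows a bond order of 1.45 for C3-C4 at the transition state, a bond order of 1.35 for C6-C3 and a bond order of 1.42 for C4-C7. The aldehyde group at the saddle point shows a bond order of 1.42 for C5-O2. C6-C5 has covered 53% of the way to its product bond order, and C7-O2 has covered 24% of the way to its product bond order. The two forming bonds have made 39% of their change in bond order on average. The blind forecast that the transition state would be central does not hold: the saddle point is early.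

Along the path the bonds change in one stage, and along the path C6-C5 changes before C7-O2. Of the stretching of the two forming bonds in the imaginary mode, C6-C5 makes up 87%. The step carries a synchronicity of 0.63 at the transition state.

Which orbital pair lies closest? The gap from the HOMO of partner A to the LUMO of partner B at B3LYP-D3(BJ)/def2-SVP, 4.2 eV, is smaller than the gap from the HOMO of partner B to the LUMO of partner A at B3LYP-D3(BJ)/def2-SVP, 5.9 eV. Charge crosses between the molecules as well: partner A has given up 0.29 e of charge at the transition state, and partner B has taken up 0.29 e of charge at the transition state.

That leaves the energy. The setting, unless another is named: enthalpy, ωB97M-V/def2-TZVP//B3LYP-D3(BJ)/def2-SVP, the gas phase, with a barrier measured from the separated molecules. The path computed for this step runs through the exo saddle point. Bending the two partners into their saddle-point shapes has a price, and the electronic distortion energy of partner B at B3LYP-D3(BJ)/def2-SVP in the gas phase, 17.2 kcal/mol, is smaller than that of partner A, 23.2 kcal/mol. Against that price stands an electronic interaction energy of -23.3 kcal/mol between the two distorted partners at the transition state at B3LYP-D3(BJ)/def2-SVP in the gas phase. Across the whole step the calculation gives a reaction energy that comes to -22.3 kcal/mol in enthalpy between the separate, relaxed molecules of the two sides at ωB97M-V/def2-TZVP//B3LYP-D3(BJ)/def2-SVP in the gas phase.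

The climb is the last question. Level after level on the same structures (the saddle point and the minima on both sides, from B3LYP-D3(BJ)/def2-SVP), the barrier in enthalpy above the separated molecules in the gas phase reads 18.4 kcal/mol at B3LYP-D3(BJ)/def2-SVP, 21.8 kcal/mol at B3LYP-D3(BJ)/def2-TZVP, 24.6 kcal/mol at M06-2X/def2-TZVP, 24.8 kcal/mol at ωB97X-D/def2-TZVP and 24.1 kcal/mol at ωB97M-V/def2-TZVP. The blind forecast of 23.0 kcal/mol for the barrier in enthalpy above the separated molecules at ωB97M-V/def2-TZVP//B3LYP-D3(BJ)/def2-SVP in the gas phase came out 1.1 kcal/mol too low, which counts as a hit.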